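`Br[C:2]#[N+:1][O-:7].CC(C)C(=O)[CH:4]=[CH2:5]`

The bonds change within a ring of five atoms: C2, N1 and O7 from `Br[C:2]#[N+:1][O-:7]`, and C4 and C5 from `CC(C)C(=O)[CH:4]=[CH2:5]`. In the first molecule a bromine sits on C2, N1 carries a formal positive charge and O7 a formal negative one. In the second, C5 is the methylene end of the alkene, and C4 is the carbon that bears the ketone group with its isopropyl substituent.

The product `CC(C)C(=O)[C@@H:4]1[O:7][N:1]=[C:2](Br)[CH2:5]1` shows what has to happen. C2-C5 forms and O7-C4 forms, two new bonds that close the ring. As drawn, C5-C4 drops to a single bond, and the triple bond between C2 and N1 becomes a double bond. The enone takes the s-cis shape at the transition state.

Three things are open. Where on the path does the transition state lie? How high is it? And do the two new bonds close at one pace, or one after the other?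

To speak of a bond that is only partly there, a scale is needed: bond orders are Wiberg bond orders in the IAO basis. The energies need a convention as well: what follows is electronic energy at B3LYP-D3(BJ)/def2-SVP in the gas phase wherever nothing else is named, with each barrier counted from the complex of the two partners.

Begin at the reactant end and look at the two gaps that have to close, carbon to carbon on one side of the ring and oxygen to carbon on the other. In the calculation, 3% into the stretch of the path in which the bonds change, the electronic energy at B3LYP-D3(BJ)/def2-SVP in the gas phase stands at 5.8 kcal/mol above the complex of the two partners; C2-C5 is 2.56 Å long (bond order 0.07), O7-C4 is 2.67 Å long (0.05).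

The next thing to look for is the top of the climb, and again the two gaps there. On its position, the transition state lies at 26% of the stretch of the path in which the bonds change. At that place, 26% into the stretch of the path in which the bonds change, the electronic energy at B3LYP-D3(BJ)/def2-SVP in the gas phase stands at 8.8 kcal/mol above the complex of the two partners; C2-C5 is 2.24 Å long (bond order 0.27), O7-C4 is 2.48 Å long (0.15).

How high is this, stated as a barrier? The optimised structures yield an 8.8 kcal/mol barrier in electronic energy above the complex of the two partners at B3LYP-D3(BJ)/def2-SVP in the gas phase. A second energy evaluation on the same geometries comes out as a 12.2 kcal/mol barrier in electronic energy above the complex of the two partners at ωB97M-V/def2-TZVP//B3LYP-D3(BJ)/def2-SVP in the gas phase.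

Is there a resting place between the two bond closures, an intermediate with one bond made and the other still open? As computed, the path has a single stage.

That leaves the question of pace within this one passage. It is settled by following each new bond through the whole stretch to the place where its change has reached the midpoint. For the carbon-carbon bond, C2-C5 is half changed at 41% of the stretch of the path in which the bonds change. For the oxygen-carbon bond, O7-C4 is half changed at 58% of that stretch. As for the sequence, along the path O7-C4 lags behind C2-C5.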